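Which bonds have to be made and broken in `COC(=O)[C@@:8]12C[C@H](NC(C)=O)[C@@H:9]([CH:5]=[CH:6]1)[O:7][C:1]2=O>>COC(=O)[C:8]1=[CH:6][CH:5]=[CH:9][C@@H](NC(C)=O)C1.O=[C:1]=[O:7]`?

As drawn, from left to right, this step is a retro-Diels-Alder loss of carbon dioxide from the bicyclic adduct of a 2-pyrone and an alkene.

Two bonds break, C8-C1 and C9-O7, and no bond forms between atoms that were apart. The reactant is `COC(=O)[C@@:8]12[CH:6]=[CH:5][C@@H:9]([O:7][C:1]1=O)[C@@H](NC(C)=O)C2`, a bicyclic lactone with C8 and C9 as its bridgeheads. Three two-atom bridges join them: the alkene carbons C6 and C5, the lactone link of C1 and O7, and a saturated link of a methylene carbon and a carbon bearing the acetamido group. C8 carries the methyl ester group and is bonded to C6, C1 and the methylene carbon. C9 carries a hydrogen and is bonded to C5, O7 and the acetamido-bearing carbon. C1 also bears a carbonyl oxygen. C1, O7 and that carbonyl oxygen leave as carbon dioxide, `O=[C:1]=[O:7]`, and O7-C1 rises to a double bond. In the remaining six-membered ring, C8-C6 rises to a double bond, C5-C9 rises to a double bond, and C6-C5 drops to a single bond. That ring is the product `COC(=O)[C:8]1=[CH:6][CH:5]=[CH:9][C@@H](NC(C)=O)C1`, a cyclohexadiene with the methyl ester group on the alkene carbon C8 and the acetamido group on the saturated carbon bonded to C9. C8 and C9, both stereocentres in the reactant, are alkene carbons in this product.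

The structures are the gas-phase ones throughout, and a solvent model is laid on them in single-point calculations; barriers are heights above the reactant at its lowest located minimum; barriers are told in electronic energy, at B3LYP-D3(BJ)/def2-SVP. From the gas phase to a conductor-like polarizable continuum model of toluene this step's barrier goes from 26.6 kcal/mol to 26.1 kcal/mol; that makes a shift of -0.5 kcal/mol. With 400 steps of this class counted, the shift of the barrier has -0.9 kcal/mol as its median and -1.2 kcal/mol to -0.3 kcal/mol as the span of eight in ten; this step is one of the counted; it lies within that span. If a further step of this class is in question, the estimate of the barrier in the conductor-like model of toluene is the value in the gas phase less 0.9 kcal/mol, in most cases within 0.6 kcal/mol (so far does the span reach from its median); such a margin leaves the continuum model's own error aside; with 0.6 kcal/mol of margin on 0.9 kcal/mol, eight cases of ten share the sign of the shift, while its size runs from -1.2 kcal/mol to -0.3 kcal/mol. For the step at hand, 26.6 kcal/mol less 0.9 kcal/mol gives 25.7 kcal/mol, beside 26.1 kcal/mol computed in the conductor-like model of toluene, a distance of 0.4 kcal/mol, inside the margin; had nothing been taken off, 0.5 kcal/mol would lie between the two.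

How often such an estimate holds was counted on some computed cases of the class; for further cases it may hold less often.

This step's gas-phase barrier is better taken from ωB97M-V/def2-TZVP, which on the same geometries gives 34.0 kcal/mol.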